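The groups on and beside the reacting atoms can be read straight off the drawing: `O=[C:9]1[CH:1]=[C:3](Cl)[C@@H:7]1c1ccco1>>O=[C:9]=[CH:1]/[C:3](Cl)=[CH:7]/c1ccco1`. As drawn, from left to right, this step is an electrocyclic ring opening of a cyclobutenone to a vinylketene.

The reactant `O=[C:9]1[CH:1]=[C:3](Cl)[C@@H:7]1c1ccco1` is built on a four-membered ring of four carbons, C9, C1, C3 and C7. C9 is the carbonyl carbon: it bears the oxygen and has its two ring bonds, to C1 and to C7. C1 bears one hydrogen and is joined to C3 by the ring's carbon-carbon double bond. C3 bears the chlorine. C7 is the saturated ring carbon: it bears one hydrogen and the furan ring, attached through the furan carbon adjacent to the furan oxygen. C7 is also a stereocentre, and the drawing gives its configuration. The chlorine and the furan ring therefore stand on neighbouring ring carbons, while the carbonyl group lies between C1 and C7.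

One bond breaks in this step, and it is the single bond C9-C7, which joins the carbonyl carbon to the carbon bearing the furan ring. That opens the ring. C9-C1 rises to a double bond. C3-C7 rises to a double bond. C1-C3 drops to a single bond. The product `O=[C:9]=[CH:1]/[C:3](Cl)=[CH:7]/c1ccco1` is an open chain in which C9 now bears two double bonds, one to oxygen and one to C1, and C3 keeps its chlorine while holding a new double bond to C7, the carbon that keeps the furan ring and its hydrogen.

Barriers from the minimum at the reactant end of the path, in electronic energy, in the gas phase, on geometries optimised at B3LYP-D3(BJ)/def2-SVP. +5.5 kcal/mol: by so much this step's barrier moves from B3LYP-D3(BJ)/def2-SVP, 16.6 kcal/mol, to ωB97M-V/def2-TZVP, 22.1 kcal/mol. Among the 91 steps of its class computed alike the median move is +4.1 kcal/mol; between +2.9 kcal/mol and +5.2 kcal/mol lie eight of ten: this step lies over the upper end of that span. In eight of ten or more of these steps the class's median, added to the barrier at B3LYP-D3(BJ)/def2-SVP, gave the barrier at ωB97M-V/def2-TZVP to within 1.2 kcal/mol: on a next step of the class computed alike allow for that much. For this step the sum did not come within the allowance: 20.7 kcal/mol, 1.4 kcal/mol from its barrier at ωB97M-V/def2-TZVP.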